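`Cl/[CH:7]=[CH:2]\[CH:4]=[CH2:8].O=C(C(F)(F)F)[CH:6]=[CH2:9]`

What changes in this ring closure when the methoxycarbonyl group on C6 is swapped for a trifluoroacetyl group?

Let us begin with the drawings. The diene `[CH2:8]=[CH:4]/[CH:2]=[CH:7]\Cl` carries chlorine on C7, one end of its chain of four carbons, and C8, the methylene end, stands at the other. The partner `[CH2:9]=[CH:6]C(=O)C(F)(F)F` has C9 as its methylene end and C6 as the carbon bearing the trifluoroacetyl group. In `[CH2:9]=[CH:6]C(=O)OC` the same carbon bears the methoxycarbonyl group. Two bonds form, C8-C9 and C7-C6, and a ring of six carbons closes. The group that varies stands directly on C6, an atom that gains a bond, and C9 lies next to that atom.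

Two things are open. What does the swap do to the barrier? And do the two new bonds respond alike?

We need one convention for the energies: what follows is electronic energy at ωB97M-V/def2-TZVP on geometries from B3LYP-D3(BJ)/def2-SVP in the gas phase wherever nothing else is named, with each barrier counted from the separated molecules. The members are compared by their exo transition states, and the endo ones are left out. For the barrier itself, going from the methoxycarbonyl member to the trifluoroacetyl member lowers the barrier in electronic energy above the separated molecules at ωB97M-V/def2-TZVP//B3LYP-D3(BJ)/def2-SVP in the gas phase by 2.7 kcal/mol, from 24.5 kcal/mol to 21.8 kcal/mol.

Now look at each member's transition state. Charges are IAO charges and bond orders are Wiberg bond orders in the IAO basis, at B3LYP-D3(BJ)/def2-SVP. The varied group stands on C6. The bond to ask about next is C7-C6. In the calculation, C7-C6 at the transition state of the methoxycarbonyl member, 2.47 Å, is shorter than that bond at the transition state of the trifluoroacetyl member, 2.73 Å. And what about the other new bond? In the same two structures, C8-C9 at the transition state of the methoxycarbonyl member, 2.09 Å, is longer than that bond at the transition state of the trifluoroacetyl member, 1.98 Å.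

Within each member, which of the two has come further? At the transition state of the methoxycarbonyl member, C8-C9 is further along than C7-C6, and at the transition state of the trifluoroacetyl member, C7-C6 is less advanced than C8-C9. Where do these structures stand on the path? The transition state is early in both members. What about the charges on the four atoms that gain a bond? The two members are about the same in the charge on C8, the charge on C7, the charge on C9 and the charge on C6, all at the transition state.

Where does the step end? Both members close to the ring of `O=C([C@H]1CCC=C[C@H]1Cl)C(F)(F)F` and `COC(=O)[C@@H]1CCC=C[C@@H]1Cl`, and the reaction energy in electronic energy between the separate, relaxed molecules of the two sides at ωB97M-V/def2-TZVP//B3LYP-D3(BJ)/def2-SVP in the gas phase for the methoxycarbonyl member, -47.6 kcal/mol, is lower than that for the trifluoroacetyl member, -46.2 kcal/mol. A second pair of barriers can stand beside the first: the barrier in electronic energy above the separated molecules at B3LYP-D3(BJ)/def2-SVP in the gas phase for the methoxycarbonyl member, 16.7 kcal/mol, is higher than that for the trifluoroacetyl member, 12.9 kcal/mol.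

Does the C7-C6 distance at the transition state go along with the barrier in this pair?

In this pair the lower barrier in electronic energy above the separated molecules at ωB97M-V/def2-TZVP//B3LYP-D3(BJ)/def2-SVP in the gas phase goes with the longer C7-C6 distance at the transition state.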